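Start with me at the reactant end of the path, where every bond still stands as drawn on the left of this arrow: `C[N+:2]([BH-:5](C1CC1)C1CC1)=[CH2:8]>>C[N:2]([B:5](C1CC1)C1CC1)[CH3:8]`. The step drawn here, read from left to right, is a hydride shift from boron to carbon in the Lewis adduct of a borane and an imine. The step starts from the Lewis adduct of the borane and the imine, and the B-N bond stays; the saddle point and the path are computed here for that adduct alone, in the gas phase.

Take the left-hand side atom by atom. N2 has three neighbours: a methyl carbon, B5 and C8. The link from N2 to C8 is drawn as a double bond, and C8 is a methylene end. B5 has four neighbours: N2, H5 and two ring carbons, each a corner of a three-membered ring. The formal charges are drawn as plus on N2 and minus on B5.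

Now take the right-hand side. The former H5 is bonded to C8, so C8 is a second methyl group on N2. B5 has three neighbours, N2 and the two ring carbons, and neither B5 nor N2 carries a formal charge. You can see that H5 is the one atom that changes its partner in this drawing. Read across the arrow, H5-C8 forms, B5-H5 breaks, and C8-N2 drops to a single bond. N2 and B5 are drawn joined on both sides, and the two three-membered rings are drawn alike on both sides. In plain form, the two ends are `C=[N+](C)[BH-](C1CC1)C1CC1` and `CN(C)B(C1CC1)C1CC1`.

You have the structures, and two conventions go with the numbers. For the numbers ahead, unless the sentence names something else, read every energy as electronic energy at B3LYP-D3(BJ)/def2-SVP in the gas phase and every barrier as measured from the minimum at the reactant end of the path. By bond order is meant the Wiberg bond order in the IAO basis.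

Let us walk the path toward the product end. Where does the transition state lie? The transition state comes at 23% of the stretch of the path in which the bonds change. How far have the bond changes come at that point? Judged by how far the bond changes have come at the transition state, 15% on average (under 40% early, over 60% late), the transition state is early; the per cent of the stretch says where it lies on the way, which is another measure. How high is the climb to it? The climb comes out as a barrier of 26.0 kcal/mol in electronic energy above the minimum at the reactant end of the path at B3LYP-D3(BJ)/def2-SVP in the gas phase. Beside it stands a barrier of 25.3 kcal/mol in electronic energy above the minimum at the reactant end of the path at ωB97M-V/def2-TZVP//B3LYP-D3(BJ)/def2-SVP in the gas phase. The path has a single stage.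

Now put your eye on H5 and its two partners, B5 and C8. 25% of the way along the stretch of the path in which the bonds change, the electronic energy at B3LYP-D3(BJ)/def2-SVP in the gas phase lies 25.9 kcal/mol above the minimum at the reactant end of the path; H5-C8 measures 1.89 Å (bond order 0.13), B5-H5 measures 1.27 Å (0.74). Stay with H5-C8 and B5-H5 as you read on. 76% of the way along that stretch, the energy lies at 4.7 kcal/mol; H5-C8 measures 1.15 Å (bond order 0.78), B5-H5 measures 1.70 Å (0.13).

Mind you, the point at 76% of that stretch is not the path's end: its energy stands 38.2 kcal/mol above the minimum at the product end of the path. The calculation gives a reaction energy of -33.5 kcal/mol in electronic energy between the minima at the two ends of the path at B3LYP-D3(BJ)/def2-SVP in the gas phase.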